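The question is which bonds change in the step `C[CH2:7][N:9](O)[CH:1]=[O:3]>>C/[CH:7]=[N:9]\O.[CH2:1]=[O:3]` and how its barrier is to be read. N9 of the reactant `C[CH2:7][N:9](O)[CH:1]=[O:3]` carries three groups: a hydroxyl group, a formyl group through C1, and an ethyl group through its methylene carbon C7. A carbon-hydrogen bond forms, a carbon-hydrogen bond breaks, a carbon-nitrogen bond breaks and a carbon-nitrogen single bond becomes a double bond: this step and the other members of its class, steps that start from one molecule, taken from two public data sets and computed anew, share this pattern of bonds. In the steps of one class the same bonds change and the same ones share an atom; the members have at most 10 non-hydrogen atoms.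

The reactant is a single neutral formamide with no ring, and N9 is its amide nitrogen. C1, the formyl carbon, bears one hydrogen of its own and a double bond to O3 besides its bond to N9. C7 bears H7, a second hydrogen and a methyl group besides its bond to N9. C7 and C1 are joined through N9 alone, and H7 stands three bonds from C1, by way of C7 and N9. One bond forms and two break. C7-H7 breaks and C1-H7 forms, which hands the hydrogen from the ethyl group to the formyl carbon. N9-C1 breaks as well, and the one molecule becomes two. At the saddle point C7, H7, C1 and N9 form a four-membered ring, and O3 lies outside it. C7-N9 rises to a double bond, and C7 now bears one hydrogen and the methyl group: this is the oxime `C/[CH:7]=[N:9]\O`. C1 now bears two hydrogens, the former H7 being one of them, in formaldehyde, `C=O`.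

In this class one molecule passes through the saddle point; level, geometries and harmonic frequencies: B3LYP-D3(BJ)/def2-SVP; an ideal gas, 298.15 K, 1 atm; barriers count from the minimum at the reactant end of the path. Zero-point energy, thermal enthalpy and entropy all change on the way up; the first two changes, and minus the temperature times the third, make the electronic barrier a free energy of activation. The electronic barrier of this step, 81.3 kcal/mol, becomes 78.3 kcal/mol in free energy: the correction amounts to -3.0 kcal/mol. The class is counted over 83 steps: their median correction is -3.5 kcal/mol, and four in five of them fall between -5.1 kcal/mol and -2.4 kcal/mol; the step told here lies inside that range. An estimate for a further step of the class: its electronic barrier with 3.5 kcal/mol taken off, give or take 1.6 kcal/mol; at least four counted steps in five bear that out. Checked on this step itself: 77.8 kcal/mol from the rule, 78.3 kcal/mol from the calculation, a distance of 0.5 kcal/mol, inside the margin.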